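`C/[N:5]=[CH:9]/[CH:2]=[C:3](/C=O)[CH3:4]`

Start with the drawing. C3 carries a methyl group, C4, and an aldehyde group. C3 is joined through C2 to C9, the carbon of an imine, and the imine nitrogen N5 bears a second methyl group. The reaction as drawn is `C/[N:5]=[CH:9]/[CH:2]=[C:3](/C=O)[CH3:4]>>C[NH:5]/[CH:9]=[CH:2]\[C:3](C=O)=[CH2:4]`. The step drawn here, read from left to right, is a [1,5] sigmatropic shift of hydrogen from a methyl group, cis to the imine carbon and facing the lone pair of nitrogen, to the nitrogen of a 1-azadiene, giving a dienamine. The C4-H4 bond breaks and the H4-N5 bond forms. Along the chain, C4-C3 rises to a double bond, C2-C9 rises to a double bond, C3-C2 drops to a single bond and C9-N5 drops to a single bond.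

The forecaster reasoned that a methyl carbon-hydrogen bond must stretch substantially before the new bond at the far end forms. It reasoned that nitrogen would be the better acceptor of hydrogen. It expected the aldehyde group on C3 to help by taking up the developing negative charge, a mistaken premise, since conjugation spreads such a charge over C4, C2 and N5 and not into a group on C3. It still judged that the methyl bond, which it mistook for unactivated although the bond is allylic, would set the limit, and it expected a barrier somewhat below that of the all-carbon analogue.

The forecaster thought that the exchange of bonds alone would be roughly neutral or slightly unfavorable. It expected a push from the nitrogen lone pair through the chain into the aldehyde to outweigh that, and it concluded that the step should run downhill, but it was mistaken in assuming that push: in the product the lone pair reaches C2 and C4, not the cross-conjugated aldehyde on C3.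

How high is the climb? For the answer, what follows is electronic energy at ωB97M-V/def2-TZVP on geometries from B3LYP-D3(BJ)/def2-SVP in the gas phase, with each barrier counted from the reactant at its lowest located minimum, wherever nothing else is named. The calculation gives a barrier that comes to 31.6 kcal/mol in electronic energy above the reactant at its lowest located minimum at ωB97M-V/def2-TZVP//B3LYP-D3(BJ)/def2-SVP in the gas phase. The blind forecast of 31.0 kcal/mol for the barrier in electronic energy above the reactant at its lowest located minimum at ωB97M-V/def2-TZVP//B3LYP-D3(BJ)/def2-SVP in the gas phase came out 0.6 kcal/mol too low, which counts as a hit.

That is the bare figure, and a chemist may want others. With zero-point motion in the count, the step has a barrier that comes to 28.8 kcal/mol in electronic energy with zero-point energy above the reactant at its lowest located minimum at ωB97M-V/def2-TZVP//B3LYP-D3(BJ)/def2-SVP in the gas phase.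

The enthalpy of activation is the heat content of the saddle point minus that of the starting molecule, with vibrational energy included. In those terms the step has a barrier that comes to 28.2 kcal/mol in enthalpy above the reactant at its lowest located minimum at ωB97M-V/def2-TZVP//B3LYP-D3(BJ)/def2-SVP in the gas phase.

Free energy comes next, and here the step shows a barrier that comes to 29.5 kcal/mol in free energy (harmonic, 1 atm) above the reactant at its lowest located minimum at ωB97M-V/def2-TZVP//B3LYP-D3(BJ)/def2-SVP in the gas phase. The low-mode treatment brings a barrier that comes to 29.5 kcal/mol in free energy (low modes after Grimme, 1 atm) above the reactant at its lowest located minimum at ωB97M-V/def2-TZVP//B3LYP-D3(BJ)/def2-SVP in the gas phase. The change of standard state brings a barrier that comes to 29.5 kcal/mol in free energy (harmonic, 1 M) above the reactant at its lowest located minimum at ωB97M-V/def2-TZVP//B3LYP-D3(BJ)/def2-SVP in the gas phase. With both in place, the step has a barrier that comes to 29.5 kcal/mol in free energy (low modes after Grimme, 1 M) above the reactant at its lowest located minimum at ωB97M-V/def2-TZVP//B3LYP-D3(BJ)/def2-SVP in the gas phase.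

From where is the climb counted? The path has a starting point of its own, the minimum at its reactant end, and from there the count shows a barrier that comes to 31.6 kcal/mol in electronic energy above the minimum at the reactant end of the path at ωB97M-V/def2-TZVP//B3LYP-D3(BJ)/def2-SVP in the gas phase.

Where does the step lead?

The step has a reaction energy of 6.0 kcal/mol in electronic energy between the minima at the two ends of the path at ωB97M-V/def2-TZVP//B3LYP-D3(BJ)/def2-SVP in the gas phase. The step shows a reaction energy of 5.2 kcal/mol in electronic energy between the minima at the two ends of the path at B3LYP-D3(BJ)/def2-SVP in the gas phase. The step carries a reaction energy of 2.8 kcal/mol in electronic energy between the reactant and the product, each at its lowest located minimum at ωB97M-V/def2-TZVP//B3LYP-D3(BJ)/def2-SVP in the gas phase. The blind forecast of -4.0 kcal/mol for the reaction energy in electronic energy between the reactant and the product, each at its lowest located minimum at ωB97M-V/def2-TZVP//B3LYP-D3(BJ)/def2-SVP in the gas phase came out 6.8 kcal/mol too low.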